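Take the two reactants as drawn, `[CH2:8]=[CH:5]/[CH:9]=[CH:3]\[CH:6]=[C:2]=O` and `[CH2:8]=[CH:5]/[CH:9]=[CH:3]\[C:6](=[C:2]=O)c1ccco1`, and read along the chain. You meet C2, which carries the oxygen, then C6, C3, C9, C5 and finally the methylene end C8. What sits on these atoms? In the hydrogen member C6 carries a hydrogen, in the 2-furyl member it carries a 2-furyl group, and the rest of the chain is the same in both.

Now follow the reaction of the hydrogen member, `O=[C:2]=[CH:6]/[CH:3]=[CH:9]\[CH:5]=[CH2:8]>>O=[C:2]1[CH2:8][CH:5]=[CH:9][CH:3]=[CH:6]1`. C2-C8 is the one new bond, and it joins the two ends of the chain. The product of the hydrogen member, `O=[C:2]1[CH:6]=[CH:3][CH:9]=[CH:5][CH2:8]1`, has a six-membered ring, and the 2-furyl member gives `O=[C:2]1[CH2:8][CH:5]=[CH:9][CH:3]=[C:6]1c1ccco1`. You can also read the other changes off the drawings: C6-C3 and C9-C5 rise to double bonds, while C2-C6, C3-C9 and C5-C8 drop to single bonds. Where, then, does the changed group stand? It sits on C6, and C6 is bonded to C2, the atom that gains the new bond.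

What would you expect from the structures alone? The forecaster reasoned that the furan ring would donate electrons into the ketene and stabilise the reactant. It reasoned that the transition state would give up this stabilisation. The forecaster expected the furyl group to twist out of conjugation as the chain closed, and it judged that this twist would add to the cost. The forecaster concluded that the hydrogen member would have the lower barrier and the 2-furyl member the higher, and it also judged how wide the gap would be.

Energies are given in electronic energy at ωB97M-V/def2-TZVP//B3LYP-D3(BJ)/def2-SVP in the gas phase, unless something else is named, and a barrier is counted from the reactant at its lowest located minimum. The blind forecast that the hydrogen member would have the lower barrier does not hold: the barrier in electronic energy above the reactant at its lowest located minimum at ωB97M-V/def2-TZVP//B3LYP-D3(BJ)/def2-SVP in the gas phase for the 2-furyl member, 12.5 kcal/mol, is lower than that for the hydrogen member, 13.8 kcal/mol. As for the width of the gap, the blind forecast of 2.0 kcal/mol for the gap by which the hydrogen member would lie below the other, both barriers taken in electronic energy above the reactant at its lowest located minimum at ωB97M-V/def2-TZVP//B3LYP-D3(BJ)/def2-SVP in the gas phase, came out 3.3 kcal/mol too large. Stepping from hydrogen to 2-furyl on C6, the barrier in electronic energy above the reactant at its lowest located minimum at ωB97M-V/def2-TZVP//B3LYP-D3(BJ)/def2-SVP in the gas phase of the 2-furyl member lies 1.3 kcal/mol below that of the hydrogen member.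

What, then, do you find at each transition state? Ask about C2-C8 now: it is the new bond, and its atom C2 is bonded to C6. Fix your terms before you look: by bond order is meant the Wiberg bond order in the IAO basis, by charge the IAO charge, at B3LYP-D3(BJ)/def2-SVP. At this bond and its two end atoms, the two members are about the same in the share of its change in bond order that C2-C8 has made, the charge on C2 and the charge on C8, all at the transition state. For the position on the path, the transition state is early in both members.

Where does the step end? For the two products, the reaction energy in electronic energy between the separate, relaxed molecules of the two sides at ωB97M-V/def2-TZVP//B3LYP-D3(BJ)/def2-SVP in the gas phase for the 2-furyl member, -31.4 kcal/mol, is lower than that for the hydrogen member, -26.1 kcal/mol.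

One last question: what do the two barriers look like at the level of the geometries? There, the barrier in electronic energy above the reactant at its lowest located minimum at B3LYP-D3(BJ)/def2-SVP in the gas phase for the hydrogen member, 11.3 kcal/mol, is higher than that for the 2-furyl member, 9.7 kcal/mol.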